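The forecaster thought first of the open chain on the left of the drawing and of the closed ring on its right. The step as drawn is `COc1cccc(/[C:8](=[N:3]\C)[N:9]=[N+:4]=[N-:2])c1>>COc1cccc(-[c:8]2[n:3](C)[n:2][n:4][n:9]2)c1`. The step drawn here, read from left to right, is an azide-tetrazole ring closure.

What can be read off before anything else is trusted? On the left, C8 bears the aryl ring with its methoxy group in the meta position. C8 is double-bonded to N3, which carries a methyl group, and singly bonded to N9, the near end of the chain N9, N4, N2. On the right stands a ring of five atoms, one carbon and four nitrogens, with the aryl ring on the carbon and the methyl group on a neighbouring nitrogen. One bond forms, N3-N2, and none is drawn as breaking. Three things have to be settled from here: how high the climb is, how long the new bond is at the saddle point, and where that saddle point stands along the path.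

The forecaster reasoned that the lone pair on N3 would attack the terminal nitrogen N2. It reasoned that the electrons of the chain and of the carbon-nitrogen double bond would shift in concert with that attack. The forecaster judged that the methyl group would make N3 a somewhat better nucleophile. The forecaster assumed that the drawn reactant would already have its lone pair turned toward the chain. The forecaster concluded that the barrier should carry no extra cost for reaching a reactive shape. The forecaster expected a strong pull toward the ring, and it reasoned that such a closure should reach its transition state with N3-N2 still long. The transition state itself should stand central along the structural path.

Each of these claims needs a stated footing before it can be tested. The level is ωB97M-V/def2-TZVP//B3LYP-D3(BJ)/def2-SVP in the gas phase and the energies are given in free energy (low modes after Grimme, 1 M), unless something else is named; a barrier is counted from the minimum at the reactant end of the path. How many stages does the path have? The path runs in one stage. What separates its two ends? Between reactant and product the calculation places a -21.3 kcal/mol reaction energy in free energy (low modes after Grimme, 1 M) between the minima at the two ends of the path at ωB97M-V/def2-TZVP//B3LYP-D3(BJ)/def2-SVP in the gas phase.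

Can a surrounding continuum move the climb enough to disturb a figure for the isolated molecule? Three tests address that. Going from the gas phase to a conductor-like polarizable continuum model of toluene at B3LYP-D3(BJ)/def2-SVP, in electronic energy, moves the barrier, counted from the reactant at its lowest located minimum, by 0.4 kcal/mol, which counts as about the same. Going from the gas phase to a conductor-like polarizable continuum model of acetonitrile at B3LYP-D3(BJ)/def2-SVP, in electronic energy, moves the barrier, counted from the reactant at its lowest located minimum, by 0.8 kcal/mol, which counts as about the same. Going from the gas phase to the SMD (solvation model based on density) continuum model of acetonitrile at B3LYP-D3(BJ)/def2-SVP, in electronic energy, lowers the barrier, counted from the reactant at its lowest located minimum, by 1.5 kcal/mol.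

And how much hangs on the choice of functional and basis set? Keeping the structures of the saddle point and of the minima on both sides as B3LYP-D3(BJ)/def2-SVP gave them, the barrier in free energy (low modes after Grimme, 1 M) above the minimum at the reactant end of the path in the gas phase is 13.1 kcal/mol at B3LYP-D3(BJ)/def2-SVP, 11.6 kcal/mol at B3LYP-D3(BJ)/6-31G(d), 13.9 kcal/mol at B3LYP-D3(BJ)/def2-TZVP, 14.3 kcal/mol at ωB97X-D/6-311+G(d,p) and 13.9 kcal/mol at ωB97M-V/def2-TZVP. The blind forecast of 17.0 kcal/mol for the barrier in free energy (low modes after Grimme, 1 M) above the minimum at the reactant end of the path at ωB97M-V/def2-TZVP//B3LYP-D3(BJ)/def2-SVP in the gas phase was 3.1 kcal/mol too high.

Next comes the geometry of the new bond, and a length means little until both ends of the comparison are known. The finished ring has an N3-N2 distance of 1.35 Å at the product end of the path. The saddle point has an N3-N2 distance of 2.20 Å at the transition state. The forecast of 2.05 Å for N3-N2 was 0.15 Å too short, which counts as a hit.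

How far has each changing bond come at that point? A distance alone leaves this open, and the electrons have to be counted. The charges are IAO charges and the bond orders are of Wiberg's kind, in the IAO basis, at B3LYP-D3(BJ)/def2-SVP. The saddle point carries N3-N2 with a bond order of 0.32 at the transition state and C8-N9 with a bond order of 1.08. Two of the remaining bonds of the rearranging chain stand at N3-C8 with a bond order of 1.74 and N4-N2 with a bond order of 2.21.

Does charge move at the two ends of the new bond? The calculation assigns -0.32 e on N3 at the reactant end of the path and -0.25 e on N3 at the transition state. The terminal atom of the chain has -0.14 e on N2 at the reactant end of the path and -0.08 e on N2 at the transition state.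

One question remains, the place of the saddle point on the path. N3-N2 stands at 23% of its change in bond order. The blind forecast that the transition state would be central does not hold: the saddle point is early.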